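`C[O:7][C@:2]1(C)[N:8]=[N:1]1`

Two bonds have to break: C2-N8 and C2-N1. I write the step down at once: `C[O:7][C@:2]1(C)[N:8]=[N:1]1>>C[O:7][C:2]C.[N:8]#[N:1]`. As drawn, from left to right, this step is a loss of dinitrogen from a diazirine to a carbene.

I read the left side now. Four atoms carry labels: C2, O7, N1 and N8. C2, N1 and N8 make a three-membered ring, and C2 is the only carbon in it. C2 carries a methyl group and O7, and O7 carries a methyl group of its own. N1 and N8 hold each other by a drawn double bond.

I read the right side next. C2 keeps its methyl group and keeps O7, and those are its only two neighbours. N8 and N1 leave as one molecule, `[N:8]#[N:1]`, with N8-N1 drawn triple. I check the ledger. C2-N8 breaks. C2-N1 breaks. No pair of atoms that stands apart on the left is joined on the right. With C2-N8 and C2-N1 broken, nothing ties N1 and N8 to C2.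

Three things are open for me: how high the barrier is, where the transition state lies, and how far the breaking bonds have changed there. I need a footing for those. Unless something else is named, an energy here is an electronic energy at B3LYP-D3(BJ)/def2-SVP in the gas phase, and a barrier is counted from the minimum at the reactant end of the path. Bond orders need a footing too. The bond orders are of Wiberg's kind, in the IAO basis. The path has a single stage.

I walk that path from the ring side. I look at C2-N8 and C2-N1 on the climb. At 27% of the stretch of the path in which the bonds change the electronic energy at B3LYP-D3(BJ)/def2-SVP in the gas phase is 27.2 kcal/mol above the minimum at the reactant end of the path, with C2-N8 at 1.67 Å (bond order 0.74), C2-N1 at 1.96 Å (0.58).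

Now the top. How high is the barrier? The calculation gives a 27.5 kcal/mol barrier in electronic energy above the minimum at the reactant end of the path at B3LYP-D3(BJ)/def2-SVP in the gas phase. Beside it stands a 29.5 kcal/mol barrier in electronic energy above the minimum at the reactant end of the path at ωB97M-V/def2-TZVP//B3LYP-D3(BJ)/def2-SVP in the gas phase.

Where does the transition state lie? The transition state comes at 30% of the stretch of the path in which the bonds change. And how far have the two ring bonds gone there? The two breaking bonds have made 36% of their change in bond order at the transition state, on average: by that measure (under 40% early, over 60% late) it is early; where it lies on the way, in per cent of the stretch, is another measure.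

I look at C2-N8 and C2-N1 once again. At 74% of the stretch of the path in which the bonds change the electronic energy at B3LYP-D3(BJ)/def2-SVP in the gas phase is 12.1 kcal/mol above the minimum at the reactant end of the path, with C2-N8 at 2.24 Å (bond order 0.16), C2-N1 at 2.53 Å (0.11). The point at 74% of that stretch is not the path's end: its energy stands 9.7 kcal/mol above the minimum at the product end of the path. The step as a whole comes out with a reaction energy of 2.4 kcal/mol in electronic energy between the minima at the two ends of the path at B3LYP-D3(BJ)/def2-SVP in the gas phase. This step's reaction energy is better taken from ωB97M-V/def2-TZVP, which on the same geometries gives -3.1 kcal/mol. In electronic energy the step is therefore downhill, not uphill.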